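The forecaster in this case saw the structures, the bonds that change, the level of theory, the medium and what was asked. It saw no number of the calculation. The reaction as drawn is `CC[S@:2](=O)CC(=O)OC.C[C:1](=[O:3])[O:4][OH:8]>>CC[S@:2](=O)(CC(=O)OC)=[O:8].C[C:1]([OH:3])=[O:4]`. As drawn, from left to right, this step is an oxidation of a sulfoxide to a sulfone by a peracid. In this case, partner A is `CC[S@:2](=O)CC(=O)OC`, which bears S2, and partner B is `C[C:1](=[O:3])[O:4][OH:8]`, which bears C1, O3, O4, H8 and O8.

The drawing alone gives a good deal. S2 carries an ethyl group, an oxygen and a methylene carbon that bears the methyl ester. In partner B, O8 carries H8 and is joined to O4, and O4 is joined to C1, which has a methyl group and a double bond to O3. S2-O8 and H8-O3 form, while O8-H8 and O8-O4 break. As drawn, C1-O3 drops to a single bond and O4-C1 rises to a double bond.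

From the structures one would expect S2 to attack O8 along the axis of O8-O4. The forecaster reasoned that the oxygen on S2 would leave its lone pair less available. It argued that the ester group on the methylene carbon would pull electron density away from S2. Both effects should make the attack harder than for a simple sulfide and should push the barrier above that of such a sulfide. The forecaster reasoned that the exchange of a weak oxygen-oxygen bond for a strong sulfur-oxygen bond should keep the saddle point from becoming late. O8-O4 was expected to be clearly stretched at the saddle point. H8 should stay close to O8 at that point, and its transfer to O3 should come after the saddle point. The forecaster concluded that the saddle point would be central, midway between complex and product.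

The calculation can now be taken point by point, beginning with the energies. For these, barriers are counted from the complex of the two partners; unless something else is named they are given in electronic energy, in the gas phase, at ωB97M-V/def2-TZVP//B3LYP-D3(BJ)/def2-SVP. Overall the step has a reaction energy in electronic energy between the minima at the two ends of the path at ωB97M-V/def2-TZVP//B3LYP-D3(BJ)/def2-SVP in the gas phase that comes to -78.3 kcal/mol. Split by partner, the 2.4 kcal/mol of electronic energy to distort partner A, the 23.3 kcal/mol of electronic energy to distort partner B and the electronic interaction energy of -19.0 kcal/mol between them add up to the barrier of 6.7 kcal/mol in electronic energy above the separated molecules at B3LYP-D3(BJ)/def2-SVP in the gas phase. The step itself comes with a 23.1 kcal/mol barrier in electronic energy above the complex of the two partners at ωB97M-V/def2-TZVP//B3LYP-D3(BJ)/def2-SVP in the gas phase. The blind forecast of 21.0 kcal/mol for the barrier in electronic energy above the complex of the two partners at ωB97M-V/def2-TZVP//B3LYP-D3(BJ)/def2-SVP in the gas phase lies 2.1 kcal/mol under the calculated value.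

The geometry of the saddle point is the next question. On the hydrogen side, the path opens with O8-H8 measuring 0.99 Å at the reactant end of the path, and the saddle point has O8-H8 measuring 1.01 Å at the transition state. The forecast of 1.02 Å for O8-H8 is 0.01 Å longer than the calculated value and counts as a hit. The oxygen-oxygen bond runs from O8-O4 measuring 1.43 Å at the reactant end of the path to O8-O4 measuring 1.80 Å at the transition state. The forecast of 1.92 Å for O8-O4 is 0.12 Å longer than the calculated value and counts as a hit. The new sulfur-oxygen bond shows S2-O8 measuring 2.11 Å and S2-O8 measuring 1.49 Å at the product end of the path. The new bond to hydrogen shows H8-O3 measuring 1.65 Å at the transition state and H8-O3 measuring 1.00 Å at the product end of the path.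

The electronic side comes next. For the frontier orbitals, the gap from the HOMO of partner A to the LUMO of partner B at B3LYP-D3(BJ)/def2-SVP, 5.9 eV, is smaller than the gap from the HOMO of partner B to the LUMO of partner A at B3LYP-D3(BJ)/def2-SVP, 7.1 eV. For what follows, the charges are IAO charges and the bond orders are of Wiberg's kind, in the IAO basis, at B3LYP-D3(BJ)/def2-SVP. Between the two molecules, partner A has given up 0.41 e of charge at the transition state, and partner B has taken up 0.41 e of charge at the transition state. At the sulfur atom the path opens with a charge of 1.05 e on S2 at the reactant end of the path, and the saddle point has a charge of 1.28 e on S2 at the transition state. Beside it stand a charge of -0.15 e on O4 at the reactant end of the path and a charge of -0.33 e on O4 at the transition state.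

How far have the four bonds come? Among the bonds that break, O8-O4 has made 47% of its change in bond order, and O8-H8 has made 8% of its change in bond order. Among the bonds that form, S2-O8 has made 31% of its change in bond order, and H8-O3 has made 14% of its change in bond order. On average the four forming and breaking bonds stand at 25% of their change in bond order. The blind forecast that the transition state would be central does not hold: the saddle point is early.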